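`N#Cc1cccc(/[CH:7]=[CH:6]\[CH2:3][O:4][CH:2]=[CH2:9])c1`

Six atoms make up the ring in which the bonds change: C7, C6, C3, O4, C2 and C9. They run in that order along the chain of the reactant, `N#Cc1cccc(/[CH:7]=[CH:6]\[CH2:3][O:4][CH:2]=[CH2:9])c1`. C7 carries the benzene ring with its cyano group and is double-bonded to C6. C6 is joined to the methylene carbon C3, and C3 to the oxygen O4. O4 is joined to C2, and C2 is double-bonded to the methylene end C9. The two ends of this chain, C7 and C9, are the atoms that meet.

Which bonds have to change? C9-C7 forms and O4-C3 breaks: one new bond, one lost. The other four bonds of the ring change their order: C2-O4 rises to a double bond, C3-C6 rises to a double bond, C9-C2 drops to a single bond and C6-C7 drops to a single bond. The whole change reads `N#Cc1cccc(/[CH:7]=[CH:6]\[CH2:3][O:4][CH:2]=[CH2:9])c1>>N#Cc1cccc([C@@H:7]([CH2:9][CH:2]=[O:4])[CH:6]=[CH2:3])c1`. The product, `[CH2:3]=[CH:6][C@H:7]([CH2:9][CH:2]=[O:4])c1cccc(C#N)c1`, has an aldehyde group at C2 and a new double bond at the end of the chain, between C6 and C3.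

Where, then, is the fork? The two paths share the reactant, the product and all six bond changes. They differ in the name of the shape that the ring of reacting atoms takes at the transition state: chair on one path, boat on the other. How far has the ring come at each saddle point, how high does each barrier stand, and what goes with the gap between the barriers?

What do the two transition states have in common? The bond orders are of Wiberg's kind, in the IAO basis, at B3LYP-D3(BJ)/def2-SVP. The transition state is central in both paths. As for the shares of bond change, the two paths are about the same in the share of its change in bond order that C9-C7 has made and the share of its change in bond order that O4-C3 has made, all at the transition state.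

Now the chair path on its own. Its saddle point shows lengths of 2.40 Å for C9-C7 and 1.97 Å for O4-C3 at the chair transition state. Which of the two bonds has come further? Here at the chair transition state, C9-C7 is less advanced than O4-C3.

The boat path comes next. Its saddle point shows lengths of 2.49 Å for C9-C7 and 2.02 Å for O4-C3 at the boat transition state. Put the same question to this structure, and at the boat transition state, O4-C3 is further along than C9-C7.

Where do the two ring shapes part? Take the forming bond: C9-C7 at the boat transition state, 2.49 Å, is longer than that bond at the chair transition state, 2.40 Å. Take the breaking bond: O4-C3 at the boat transition state, 2.02 Å, is longer than that bond at the chair transition state, 1.97 Å.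

What remains is the height of each barrier. What follows is electronic energy at ωB97M-V/def2-TZVP on geometries from B3LYP-D3(BJ)/def2-SVP in the gas phase wherever nothing else is named, with each barrier counted from the reactant at its lowest located minimum. In the calculation, going from the boat path to the chair path lowers the barrier in electronic energy above the reactant at its lowest located minimum at ωB97M-V/def2-TZVP//B3LYP-D3(BJ)/def2-SVP in the gas phase by 4.8 kcal/mol, from 41.1 kcal/mol to 36.3 kcal/mol. On these two barriers, the chair path is favoured over the boat path, of the paths computed.

Does the C9-C7 distance at the transition state go along with the barrier?

In this pair the lower barrier in electronic energy above the reactant at its lowest located minimum at ωB97M-V/def2-TZVP//B3LYP-D3(BJ)/def2-SVP in the gas phase goes with the shorter C9-C7 distance at the transition state.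

Now the energy of the whole reaction. Both paths link one reactant to one product. The reaction energy in electronic energy between the separate, relaxed molecules of the two sides at ωB97M-V/def2-TZVP//B3LYP-D3(BJ)/def2-SVP in the gas phase on the boat path, -15.7 kcal/mol, and that on the chair path, -15.7 kcal/mol, are about the same.

A last comparison sets the two barriers side by side once again: the barrier in electronic energy above the reactant at its lowest located minimum at B3LYP-D3(BJ)/def2-SVP in the gas phase on the chair path, 30.9 kcal/mol, is lower than that on the boat path, 34.3 kcal/mol.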